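Which bonds have to be made and broken in `CCO[C@@H:9]1[CH:8]=[N:6][CH2:4]1>>CCO/[CH:9]=[CH:8]/[N:6]=[CH2:4]`? Read off the drawing, C9-C4 breaks. C9-C8 rises to a double bond, N6-C4 rises to a double bond, and C8-N6 drops to a single bond. No pair of atoms that stands apart in the reactant ends up bonded: C9, C8, N6 and C4 form a four-membered ring on the left and an open chain on the right, and the ethoxy group stays on C9. As drawn, from left to right, this step is a four-electron ring opening of a 1-azetine.

A sceptic asks next what stands behind any height given for this step. Where were the structures found? The saddle point and the minima on both sides were optimised at B3LYP-D3(BJ)/def2-SVP, and each other level below is a single point on those geometries. An energy means nothing until its convention is fixed. The level is B3LYP-D3(BJ)/def2-SVP in the gas phase and the energies are given in electronic energy, unless something else is named; a barrier is counted from the reactant at its lowest located minimum.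

So what has to be known? How far does the barrier differ when only the basis set is swapped? How far when the functional is swapped as well? And how high is the barrier at each level?

Take the basis set alone, with the functional of the optimisation kept. Set against B3LYP-D3(BJ)/def2-SVP, B3LYP-D3(BJ)/6-31G(d)//B3LYP-D3(BJ)/def2-SVP moves the barrier, counted from the reactant at its lowest located minimum, by 0.8 kcal/mol, which counts as about the same, both in electronic energy in the gas phase. Now keep the original basis set and swap the functional. Set against B3LYP-D3(BJ)/def2-SVP, ωB97X-D/def2-SVP//B3LYP-D3(BJ)/def2-SVP raises the barrier, counted from the reactant at its lowest located minimum, by 4.8 kcal/mol, both in electronic energy in the gas phase. The remaining level has that second functional with a third basis set. Set against B3LYP-D3(BJ)/def2-SVP, ωB97X-D/6-311+G(d,p)//B3LYP-D3(BJ)/def2-SVP raises the barrier, counted from the reactant at its lowest located minimum, by 4.5 kcal/mol, both in electronic energy in the gas phase.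

A shift is a difference and leaves the height itself open, so the same levels have to be asked again, in the same order. Passing the saddle point takes a barrier of 25.0 kcal/mol in electronic energy above the reactant at its lowest located minimum at B3LYP-D3(BJ)/def2-SVP in the gas phase. The first single point gives a barrier of 25.9 kcal/mol in electronic energy above the reactant at its lowest located minimum at B3LYP-D3(BJ)/6-31G(d)//B3LYP-D3(BJ)/def2-SVP in the gas phase. The second brings a barrier of 29.9 kcal/mol in electronic energy above the reactant at its lowest located minimum at ωB97X-D/def2-SVP//B3LYP-D3(BJ)/def2-SVP in the gas phase. The third brings a barrier of 29.5 kcal/mol in electronic energy above the reactant at its lowest located minimum at ωB97X-D/6-311+G(d,p)//B3LYP-D3(BJ)/def2-SVP in the gas phase.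

One question remains: what lies between the ring on the left and the open chain on the right, once both have relaxed? Here too the levels come in the same order. The step has a reaction energy in electronic energy between the separate, relaxed molecules of the two sides at B3LYP-D3(BJ)/def2-SVP in the gas phase that comes to -15.5 kcal/mol. Next stands a reaction energy in electronic energy between the separate, relaxed molecules of the two sides at B3LYP-D3(BJ)/6-31G(d)//B3LYP-D3(BJ)/def2-SVP in the gas phase that comes to -13.5 kcal/mol. Then comes a reaction energy in electronic energy between the separate, relaxed molecules of the two sides at ωB97X-D/def2-SVP//B3LYP-D3(BJ)/def2-SVP in the gas phase that comes to -9.6 kcal/mol. The final single point brings a reaction energy in electronic energy between the separate, relaxed molecules of the two sides at ωB97X-D/6-311+G(d,p)//B3LYP-D3(BJ)/def2-SVP in the gas phase that comes to -8.6 kcal/mol.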